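The question is how the two orientations in which `[CH:4]#[N+:3][S-:9]` can add across the double bond of `C[C:2](C)=[CH:6]CC#N` compare in barrier height, and what can be said about their transition states.

C4, at one end of the three-atom chain, carries a hydrogen and is triple-bonded to N3, which has a formal positive charge. S9, at the other end, has a formal negative charge and nothing else attached. The alkene has C2 and C6 joined by its double bond. C2 carries two methyl groups and no hydrogen. C6 carries one hydrogen and the cyanomethyl group, whose cyano group stands one carbon away from C6.

Each end of the chain can meet either end of the double bond, so two products can arise. On the methyl-bearing carbon at carbon path, `[CH:4]#[N+:3][S-:9].C[C:2](C)=[CH:6]CC#N>>C[C:2]1(C)[CH:4]=[N:3][S:9][C@@H:6]1CC#N`, C4-C2 and S9-C6 form. C2 is then bonded to C4, C6 and its two methyl groups, and S9 stands between N3 and C6. On the methyl-bearing carbon at sulfur path, `[CH:4]#[N+:3][S-:9].C[C:2](C)=[CH:6]CC#N>>C[C:2]1(C)[S:9][N:3]=[CH:4][C@H:6]1CC#N`, C4-C6 and S9-C2 form. Here C2 is bonded to S9, C6 and its two methyl groups, and C4 stands between N3 and C6. Each product holds a five-membered ring. In each drawing, C2-C6 is a single bond and C4-N3 a double bond.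

From the structures one would expect the two methyl groups to set the polarization of the alkene, with C2 as the end that can bear positive charge and C6 as the electron-rich end. The forecaster reasoned that the dipole carbon C4 would seek C6 and that S9 would seek C2. It reasoned that a short new bond from C4 to C2 would force the methyl groups against the approaching dipole. The forecaster argued that S9, with its long bond, would relieve that pressure at C2. The forecaster expected that both arguments would point to the methyl-bearing carbon at sulfur path as the one with the lower barrier.

What follows is electronic energy at ωB97M-V/def2-TZVP on geometries from B3LYP-D3(BJ)/def2-SVP in the gas phase wherever nothing else is named, with each barrier counted from the separated molecules. The blind forecast that the methyl-bearing carbon at sulfur path would have the lower barrier does not hold: the barrier in electronic energy above the separated molecules at ωB97M-V/def2-TZVP//B3LYP-D3(BJ)/def2-SVP in the gas phase on the methyl-bearing carbon at sulfur path, 9.8 kcal/mol, and that on the methyl-bearing carbon at carbon path, 10.6 kcal/mol, are about the same.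

Set side by side, the barrier in electronic energy above the separated molecules at ωB97M-V/def2-TZVP//B3LYP-D3(BJ)/def2-SVP in the gas phase of the methyl-bearing carbon at carbon path and that of the methyl-bearing carbon at sulfur path lie 0.8 kcal/mol apart, which counts as about the same. The methyl-bearing carbon at sulfur path and the methyl-bearing carbon at carbon path lie too close to name a winner.

Now the transition states. Charges are IAO charges and bond orders are Wiberg bond orders in the IAO basis, at B3LYP-D3(BJ)/def2-SVP. The transition state is early in both paths. The two paths are about the same in the mean share of their change in bond order that the two forming bonds have made, the charge on C4, the charge on S9 and the synchronicity, all at the transition state.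

The alkene carbons remain to be compared. They carry -0.17 e on C6 at the transition state of the methyl-bearing carbon at sulfur path and 0.06 e on C2. In the other orientation, they carry -0.13 e on C6 at the transition state of the methyl-bearing carbon at carbon path and 0.02 e on C2.

For the two products, the reaction energy in electronic energy between the separate, relaxed molecules of the two sides at ωB97M-V/def2-TZVP//B3LYP-D3(BJ)/def2-SVP in the gas phase on the methyl-bearing carbon at sulfur path, -51.8 kcal/mol, and that on the methyl-bearing carbon at carbon path, -52.1 kcal/mol, are about the same.

The method used for the geometries has its own figures. It comes to a barrier on the methyl-bearing carbon at carbon path of 5.8 kcal/mol in electronic energy above the separated molecules at B3LYP-D3(BJ)/def2-SVP in the gas phase. Beside that stands a barrier on the methyl-bearing carbon at sulfur path of 4.8 kcal/mol in electronic energy above the separated molecules at B3LYP-D3(BJ)/def2-SVP in the gas phase.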